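Which groups sit on the reacting atoms of `C=C[N:4]=[N+:6]=[N-:3].COC(=O)[C:2]#[C:8]C(F)(F)F>>C=C[n:4]1[n:6][n:3][c:8](C(F)(F)F)[c:2]1C(=O)OC`? The azide chain runs N4, N6, N3. N4 carries the vinyl group, N6 in the middle carries the formal positive charge and no substituent, and N3 at the far end carries the formal negative charge and no substituent. Across the triple bond of the alkyne, C2 carries the methyl ester group and C8 carries the trifluoromethyl group. Neither alkyne carbon bears a hydrogen.

Which new bonds must appear? Reading the two sides against each other, N4-C2 forms and N3-C8 forms. Each new bond runs from an end of the azide chain to an end of the alkyne. The product is a five-membered ring of three adjacent nitrogens and two adjacent carbons, a triazole.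

Which way round do the two reactants meet as drawn? The ester-bearing C2 ends up bonded to N4, the nitrogen with the vinyl group, and the trifluoromethyl-bearing C8 ends up bonded to N3. The ester group and the vinyl group therefore stand on neighbouring ring atoms.

What becomes of the bonds already there? C2-C8 is a triple bond in the alkyne and a ring bond in the product, and N4-N6 and N6-N3 are double bonds in the azide and ring bonds in the product. C2 and C8 stay bonded to each other, as do N6 and N3. The vinyl group, the ester group and the trifluoromethyl group are drawn alike on both sides, and every atom of the two reactants reappears in the product.

How high is the barrier of this step? Each number in a solvent rests on single points at the gas-phase geometries, in electronic energy at B3LYP-D3(BJ)/def2-SVP, and is set against the gas phase; the barrier is counted from the complex of the two partners; up to 0.5 kcal/mol counts as about the same. The calculation finds a barrier of 16.4 kcal/mol in the gas phase. For acetonitrile, the conductor-like model raises the barrier by 0.7 kcal/mol; SMD raises it by 0.7 kcal/mol. For toluene, the conductor-like model raises the barrier by 0.4 kcal/mol; SMD raises it by 0.2 kcal/mol: both count as about the same as in the gas phase. Acetonitrile and toluene leave the barrier about where the other does, 0.3 kcal/mol apart, both in the conductor-like model.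

By charge is meant the IAO charge. The labelled atoms are N4, N6 and N3 of the azide chain and C2 and C8 of the alkyne; N4-C2 and N3-C8 form at them, and N4-N6, N6-N3 and C2-C8 change their bond order. At the transition state the labelled atoms bear 0.21 e less charge, signs aside, than at the reactant end of the path. Take 100 steps computed alike whose labelled atoms bear over 0.10 e less charge, signs aside, at the transition state: acetonitrile in the conductor-like model lowers the barrier in 31 of them, leaves it about the same in 38 and raises it in 31; this step is among the 31 with the higher barrier; in SMD acetonitrile raises this step's barrier.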